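On seeing `CC(C)(C)[SiH2:1][O:2]/[CH:7]=[CH:9]\[C:5](C)=[O:8]>>CC(C)(C)[SiH2:1][O:8]/[C:5](C)=[CH:9]\[CH:7]=[O:2]`, the forecaster reasoned that the silyl group could simply swing from one oxygen to the other.

As drawn, from left to right, this step is a 1,5-shift of a silyl group between the two oxygens of a silyl enol ether of a 1,3-dicarbonyl compound.

On the left, Si1 bears a tert-butyl group and two hydrogens and is bonded to O2. O2 stands on C7, C7 is double bonded to C9, C9 is joined to C5, and C5 carries a methyl group and the carbonyl oxygen O8. On the right, the same silyl group stands on O8. O8-Si1 forms and O2-Si1 breaks in the same step. C7-O2 rises to a double bond and C5-C9 rises to a double bond, while O8-C5 drops to a single bond and C9-C7 drops to a single bond.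

The forecaster pictured a cyclic transition state in which silicon would be five-coordinate and partly bonded to both oxygens. It reasoned that silicon would tolerate such an arrangement readily. The forecaster assumed that the step would need no charge separation, and it thought this would ease the climb. The forecaster judged the barrier from the ease with which silyl groups should wander between the oxygens of enolized dicarbonyls. It argued that reactant and product should be of comparable stability. The product would gain a more substituted enol double bond, and it would trade a ketone for an aldehyde carbonyl. The forecaster concluded that the transition state should be essentially symmetric and central. The two silicon-oxygen distances should be nearly equal, and each should be stretched beyond a normal bond. The breaking bond should be marginally shorter than the forming one.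

The energies come next. Energies are given in free energy (low modes after Grimme, 1 atm) at ωB97M-V/def2-TZVP//B3LYP-D3(BJ)/def2-SVP in the gas phase, unless something else is named, and a barrier is counted from the reactant at its lowest located minimum. Across the whole step, the calculation gives a reaction energy of 0.5 kcal/mol in free energy (low modes after Grimme, 1 atm) between the separate, relaxed molecules of the two sides at ωB97M-V/def2-TZVP//B3LYP-D3(BJ)/def2-SVP in the gas phase. Two continuum media come into the question. Going from the gas phase to the SMD (solvation model based on density) continuum model of toluene at B3LYP-D3(BJ)/def2-SVP, in electronic energy, moves the barrier, counted from the reactant at its lowest located minimum, by 0.6 kcal/mol, which counts as about the same. Going from the gas phase to the SMD (solvation model based on density) continuum model of acetonitrile at B3LYP-D3(BJ)/def2-SVP, in electronic energy, lowers the barrier, counted from the reactant at its lowest located minimum, by 1.5 kcal/mol. The height of the climb follows, level by level. The barrier in free energy (low modes after Grimme, 1 atm) above the reactant at its lowest located minimum in the gas phase, always with the saddle point and the minima on both sides as optimised at B3LYP-D3(BJ)/def2-SVP, comes to 4.9 kcal/mol at B3LYP-D3(BJ)/def2-SVP, 4.4 kcal/mol at B3LYP/6-31G(d), 4.3 kcal/mol at B3LYP-D3(BJ)/6-31G(d), 6.8 kcal/mol at ωB97X-D/6-311+G(d,p) and 4.4 kcal/mol at ωB97M-V/def2-TZVP. The blind forecast of 24.0 kcal/mol for the barrier in free energy (low modes after Grimme, 1 atm) above the reactant at its lowest located minimum at ωB97M-V/def2-TZVP//B3LYP-D3(BJ)/def2-SVP in the gas phase lies 19.6 kcal/mol over the calculated value.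

Now the geometry of the saddle point. The path starts with an O2-Si1 distance of 1.72 Å at the reactant end of the path and reaches an O2-Si1 distance of 1.92 Å at the transition state. The forecast of 2.00 Å for O2-Si1 is 0.08 Å longer than the calculated value and counts as a hit. The optimised structure has an O8-Si1 distance of 1.91 Å, and the path ends with an O8-Si1 distance of 1.71 Å at the product end of the path. The blind forecast of 2.03 Å for O8-Si1 at the transition state is 0.12 Å longer than the calculated value and counts as a hit. O8-Si1 at the transition state, 1.91 Å, and O2-Si1, 1.92 Å, are about the same.

How far have the bonds come at this point? By bond order is meant the Wiberg bond order in the IAO basis, by charge the IAO charge, at B3LYP-D3(BJ)/def2-SVP. The two bonds to silicon show a bond order of 0.46 for O8-Si1 at the transition state and a bond order of 0.46 for O2-Si1. The chain between the oxygens comes next. Two of its bonds show a bond order of 1.33 for C5-C9 and a bond order of 1.43 for C7-O2. The other two show a bond order of 1.41 for O8-C5 and a bond order of 1.40 for C9-C7. O8-Si1 stands at 61% of its change in bond order, and O2-Si1 stands at 39% of its change in bond order. The two forming and breaking bonds have made 50% of their change in bond order on average, with a synchronicity of 0.78 at the transition state. The blind forecast that the transition state would be central holds: this is a central transition state.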